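Look at the groups around the reacting atoms in `C/[N:5]=[CH:6]/[CH:4]=[CH:9]\[O:2][C:8](=O)CC#N>>C[N:5](/[CH:6]=[CH:4]\[CH:9]=[O:2])[C:8](=O)CC#N`: N5 carries a methyl group, and C8 carries a carbonyl oxygen and a methylene bearing a cyano group. As drawn, from left to right, this step is a 1,5-shift of an acyl group from oxygen to nitrogen. What is the molecule on the left? It is an open chain with an imine at one end, N5 doubly bonded to C6, and an enol ester at the other: C4 is doubly bonded to C9, and C9 bears O2, the ester oxygen that links the chain to C8. And on the right? The product is an amide, with N5 bonded to the methyl group, to C6 and to C8, and the chain ends in an aldehyde at C9. Which bond is new? N5-C8 forms, joining the nitrogen to the acyl carbon. Which bond is gone? O2-C8 breaks, and the acyl carbon passes from O2 to N5. What happens along the chain? C6-C4 rises to a double bond, and C9-O2 rises to a double bond. N5-C6 drops to a single bond, and C4-C9 drops to a single bond. You can also read off the hydrogens: C6, C4 and C9 each carry one as drawn, and N5 carries none. Both levels are run on one set of geometries, from B3LYP-D3(BJ)/def2-SVP; by reaction energy is meant the difference between the reactant and the product, each at its lowest located minimum; the comparison is of electronic energies in the gas phase. The reaction energy of this step is -8.5 kcal/mol at B3LYP-D3(BJ)/def2-SVP, -6.8 kcal/mol at B3LYP-D3(BJ)/def2-TZVP, a shift of +1.7 kcal/mol. Over 156 counted steps of this class, the median shift is +1.5 kcal/mol and eight of ten fall between +0.6 kcal/mol and +2.4 kcal/mol; this step, one of those counted, lies inside that span. With a further step of this class in hand, the estimate of the reaction energy at B3LYP-D3(BJ)/def2-TZVP is the value at B3LYP-D3(BJ)/def2-SVP plus 1.5 kcal/mol, allowing 0.9 kcal/mol (how far the span above reaches from its median); the margin tells how well the one level can stand in for the other in this class, not how accurate either is. On this step: -8.5 kcal/mol plus 1.5 kcal/mol gives -7.0 kcal/mol; at B3LYP-D3(BJ)/def2-TZVP the calculation gives -6.8 kcal/mol; 0.2 kcal/mol apart, inside the margin.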